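The bonds to be made and broken carry the atom labels of `N#Cc1ccc(/[C:3]([CH:1]=[CH2:4])=[CH:7]/[CH:9]=[C:5]=O)cc1>>N#Cc1ccc([C:3]2=[CH:1][CH2:4][C:5](=O)[CH:9]=[CH:7]2)cc1`. As drawn, from left to right, this step is a six-electron ring closure of a dienylketene to a cyclohexa-2,4-dienone. The drawing has one bond to make, C5-C4, and leaves none to break outright; the rest is a reshuffling of double bonds along the chain. The dienylketene is an open chain. At one end of it, C4 is a methylene end, doubly bonded to C1, which carries one hydrogen and hangs from C3 as a vinyl group. C3 also bears a benzene ring with a cyano group in the para position, and it is doubly bonded to C7. C7 and C9 each carry one hydrogen and are joined by a single bond. At the other end, C9 is doubly bonded to C5, the central carbon of the ketene unit, which is also doubly bonded to oxygen. The drawn configuration of the C3-C7 double bond places C1 and C9 on the same side. C5-C4 closes a six-membered ring, in which C4 is a methylene carbon between C1 and the carbonyl carbon C5. C1-C4, C7-C3 and C5-C9 each drop to a single bond. C3-C1 and C9-C7 each rise to a double bond. A barrier is counted from the minimum at the reactant end of the path; every structure stays as optimised in the gas phase; a solvent model changes the energy alone; all barriers rest on electronic energies from B3LYP-D3(BJ)/def2-SVP. From the gas phase to a conductor-like polarizable continuum model of acetonitrile this step's barrier goes from 6.9 kcal/mol to 6.4 kcal/mol, a shift of -0.5 kcal/mol with the change of medium. Across the 67 steps counted in this class, the median shift of the barrier is -0.4 kcal/mol; eight of ten lie between -0.5 kcal/mol and -0.1 kcal/mol; this step is one of the counted; it lies at the lower edge of that span. As for a further step of this class, to get the barrier in the conductor-like model of acetonitrile, take 0.4 kcal/mol off the one in the gas phase, plus or minus 0.3 kcal/mol, the span's greatest distance from the median; the margin takes up the spread of the shift: how near a continuum model comes to a real solvent is another matter; at 0.3 kcal/mol the margin is over half of the median's 0.4 kcal/mol: the rule says which way the barrier shifts rather than how far. Taking this step as the case, 6.9 kcal/mol less 0.4 kcal/mol is 6.5 kcal/mol; the barrier computed in the conductor-like model of acetonitrile is 6.4 kcal/mol, a distance of 0.1 kcal/mol, inside the margin; had nothing been taken off, 0.5 kcal/mol would lie between the two.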